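This case begins with what a forecaster had in hand and what it lacked: it saw the structures, the bonds that change, the level, the medium and the question asked, and it saw no number of the calculation. The reaction as drawn is `Clc1ccc([CH:5]=[N+:9]=[N-:6])cc1.c1cc(C[C:8]#[CH:4])co1>>Clc1ccc([C@H:5]2[N:9]=[N:6][C:8](Cc3ccoc3)=[CH:4]2)cc1`. As drawn, from left to right, this step is a 1,3-dipolar cycloaddition of a diazo compound to an alkyne. Partner A is `[N-:6]=[N+:9]=[CH:5]c1ccc(Cl)cc1`, which bears C5, N6 and N9, and partner B is `[CH:4]#[C:8]Cc1ccoc1`, which bears C4 and C8.

The drawing shows which atoms meet. Partner A is a chain of three atoms, C5, N9 and N6, with a chlorophenyl ring and a hydrogen on C5. Partner B ends in the carbon C4, which bears a hydrogen and is triply bonded to C8, and C8 carries a methylene group linked to a furan ring. In the product C5 is bonded to C4 and N6 to C8, so a five-membered ring of C5, N9, N6, C8 and C4 closes. C5-N9 drops to a single bond, and C4-C8 goes from a triple to a double bond. The chlorophenyl ring stays on C5, and the methylene group stays on C8.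

The forecaster judged the alkyne of partner B unactivated. It reasoned that the reaction would rest on the reactivity of the diazo compound. The forecaster expected the chlorophenyl ring to stabilise the dipole by conjugation, and it thought that this should raise the barrier somewhat. It thought that the chlorine would slightly dampen the nucleophilicity of C5. From these points the forecaster inferred its figure for the barrier. The forecaster reasoned that C5 would be the nucleophilic end of the dipole and would lead the attack on C4. It expected C5-C4 to be the tighter contact at the transition state, with N6-C8 trailing at a greater distance. The forecaster pictured two sigma bonds formed at the expense of two pi bonds. The forecaster inferred a strongly exothermic step, so the transition state should lie early.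

Now the computed structures. The calculation locates a saddle point with a single imaginary frequency of 462i cm-1, and along the path the bonds change in one stage. The optimised structure has C5-C4 at 2.23 Å at the transition state, on the way to C5-C4 at 1.50 Å at the product end of the path. The blind forecast of 2.22 Å for C5-C4 at the transition state came out 0.01 Å too short, which counts as a hit. Across the ring, the other new bond shows N6-C8 at 2.31 Å, and the path ends with N6-C8 at 1.44 Å at the product end of the path. The blind forecast of 2.52 Å for N6-C8 at the transition state came out 0.21 Å too long. In the imaginary mode itself, C5-C4 makes up 60% of the stretching of the two forming bonds in the imaginary mode, and N6-C8 makes up 40% of the stretching of the two forming bonds in the imaginary mode.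

A further measure of the saddle point comes from the bonding. By bond order is meant the Wiberg bond order in the IAO basis, by charge the IAO charge, at B3LYP-D3(BJ)/def2-SVP. The bond order of C5-C4 at the transition state, 0.30, and that of N6-C8, 0.25, are about the same. Around the ring the calculation also shows a bond order of 1.26 for C5-N9 at the transition state, a bond order of 2.56 for C4-C8 and a bond order of 2.28 for N6-N9. C5-C4 stands at 29% of its change in bond order, and N6-C8 stands at 23% of its change in bond order. On average the two forming bonds stand at 26% of their change in bond order, with a synchronicity of 0.89 at the transition state. As to the position of the saddle point along the path, the blind forecast that the transition state would be early holds: the transition state is early.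

Between the partners, partner A has given up 0.07 e of charge at the transition state, and partner B has taken up 0.07 e of charge at the transition state. The frontier orbitals of the two partners are the remaining electronic measure. The gap from the HOMO of partner B to the LUMO of partner A at B3LYP-D3(BJ)/def2-SVP, 4.5 eV, is smaller than the gap from the HOMO of partner A to the LUMO of partner B at B3LYP-D3(BJ)/def2-SVP, 5.8 eV.

The energies remain. The level is ωB97M-V/def2-TZVP//B3LYP-D3(BJ)/def2-SVP in the gas phase, the energies are given in electronic energy and a barrier is counted from the separated molecules, unless something else is named. The step as a whole comes to a -54.7 kcal/mol reaction energy between the separate, relaxed molecules of the two sides, in electronic energy at ωB97M-V/def2-TZVP//B3LYP-D3(BJ)/def2-SVP in the gas phase. The climb to the saddle point divides into the cost of distorting each partner and the interaction between them. The 17.9 kcal/mol of electronic energy to distort partner A, the 8.5 kcal/mol of electronic energy to distort partner B and the electronic interaction energy of -13.6 kcal/mol between them add up to the barrier of 12.8 kcal/mol in electronic energy above the separated molecules at B3LYP-D3(BJ)/def2-SVP in the gas phase. The last question is the height of the barrier across the levels. One set of structures, the saddle point and the minima on both sides as optimised at B3LYP-D3(BJ)/def2-SVP, gives a barrier in electronic energy above the separated molecules in the gas phase of 12.8 kcal/mol at B3LYP-D3(BJ)/def2-SVP, 11.0 kcal/mol at B3LYP-D3(BJ)/6-31G(d), 18.4 kcal/mol at M06-2X/def2-TZVP, 12.2 kcal/mol at PBE0-D3(BJ)/def2-SVP and 16.2 kcal/mol at ωB97M-V/def2-TZVP. The blind forecast of 17.0 kcal/mol for the barrier in electronic energy above the separated molecules at ωB97M-V/def2-TZVP//B3LYP-D3(BJ)/def2-SVP in the gas phase came out 0.8 kcal/mol too high, which counts as a hit.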